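Which bonds change in `C[S@@:6]([CH2:9][C:5](c1ncco1)=[CH2:3])=[O:1]>>C[S:6][O:1][CH2:3][C:5](c1ncco1)=[CH2:9]`, and what does the calculation give for its barrier and for a next step of its class?

C3-O1 has to be made and C9-S6 has to be broken. As drawn, from left to right, this step is a [2,3]-sigmatropic rearrangement of an allylic sulfoxide or selenoxide (the Mislow-Evans type).

The reactant, `[CH2:3]=[C:5]([CH2:9][S@:6](C)=[O:1])c1ncco1`, is a sulfoxide, and its sulfur S6 is drawn as a stereocentre. S6 carries three groups: a methyl group, the oxygen O1 through a double bond, and the methylene carbon C9. C9 is joined to C5, and C5 is joined by a double bond to the terminal methylene carbon C3. C5 bears no hydrogen. Its third substituent is an oxazole ring, a five-membered ring holding one nitrogen and one oxygen, attached through the carbon that lies between those two atoms. The methyl group and the oxazole ring keep all their bonds as drawn.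

The new bond C3-O1 forms between the oxygen on sulfur and the terminal carbon of the alkene, and C9-S6 breaks. C5-C9 rises to a double bond, C3-C5 drops to a single bond, and S6-O1 drops to a single bond. At the saddle point the reacting atoms S6, O1, C3, C5 and C9 form a ring of five atoms.

Reactant and product are isomers. In the product, `[CH2:9]=[C:5]([CH2:3][O:1][S:6]C)c1ncco1`, S6 bears the methyl group and O1 and is drawn with no stereocentre, O1 links S6 to C3, and C9 is the new terminal methylene carbon of the alkene on C5.

On geometries from B3LYP-D3(BJ)/def2-SVP throughout: electronic energies in the gas phase, with barriers from the reactant at its lowest located minimum. 15.7 kcal/mol at B3LYP/def2-SVP, 16.3 kcal/mol at B3LYP-D3(BJ)/def2-SVP: this step's barrier moves by +0.6 kcal/mol between the two. Among the 99 steps of its class computed alike the median move is -0.8 kcal/mol; between -1.5 kcal/mol and +0.1 kcal/mol lie eight of ten: this step lies over the upper end of that span. The barrier at B3LYP/def2-SVP with the class's median added came within 0.9 kcal/mol of the barrier at B3LYP-D3(BJ)/def2-SVP in eight of ten or more of these steps: allow for as much on a next step of the class. For this step the sum is 14.9 kcal/mol and the barrier at B3LYP-D3(BJ)/def2-SVP 16.3 kcal/mol: 1.4 kcal/mol apart, outside the allowance; with nothing added the two barriers lie 0.6 kcal/mol apart; this step is itself among the 99 steps counted. B3LYP-D3(BJ)/def2-SVP puts this step's barrier too low: on the same geometries ωB97M-V/def2-TZVP gives 27.7 kcal/mol.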